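In the reaction `FC[CH:2]=[O+:7][BH3-:9]>>FC[CH2:2][O:7][BH2:9]`, the bond H9-C2 forms. The bond B9-H9 breaks. As drawn, from left to right, this step is a hydride shift from boron to carbon in the Lewis adduct of a borane and a carbonyl compound. The reactant is one neutral molecule, and its heavy atoms form an open chain: fluorine, an unlabelled methylene carbon, C2, O7 and B9. The fluorine stands on that methylene carbon, which is joined to C2. C2 is the carbonyl carbon of the aldehyde part; besides the methylene carbon it bears one hydrogen, and it is drawn with a double bond to O7. O7 carries the formal positive charge and a single bond to B9. B9 carries the formal negative charge and three hydrogens, of which H9 is the one that moves. The two formal charges stand on neighbouring atoms and cancel. H9 is attached to B9 on the left of the arrow and to C2 on the right, and these two atoms are linked through O7. Beyond the two bonds named, C2-O7 drops to a single bond. B9-O7 is drawn as a single bond on both sides. The carbon-fluorine bond and the bond between C2 and the methylene carbon are drawn the same on both sides, and neither structure holds a ring. In the product, `FC[CH2:2][O:7][BH2:9]`, the new bond is H9-C2: C2 is now a second methylene carbon, bearing the former H9 and its original hydrogen, with a single bond to O7. O7 and B9 bear no formal charge, and B9 keeps two hydrogens. Both barriers count from the reactant at its lowest located minimum, at B3LYP-D3(BJ)/def2-SVP in the gas phase, with geometries and harmonic frequencies of that level; in this class one molecule passes through the saddle point. The energy that vibrations keep at absolute zero, the zero-point energy, differs between starting point and saddle point: that difference is added. In electronic energy 15.5 kcal/mol, with zero-point energy 14.6 kcal/mol: this reaction's correction comes to -0.9 kcal/mol. Over 177 counted reactions of the class: a median of -0.9 kcal/mol, -1.2 kcal/mol to -0.7 kcal/mol for four in five. Among these reactions a correction of -0.9 kcal/mol brought the electronic barrier to the one with zero-point energy, within a margin of 0.3 kcal/mol, in at least four cases in five. For this reaction the median correction gives 14.6 kcal/mol, the computed barrier 14.6 kcal/mol: a gap of 0.0 kcal/mol, inside the margin.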